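Student: How much does the barrier for this ring closure depend on the level of theory?

Tutor: Start from the bonds in `CCOC(=O)N1C[C:2](=[O+:1][O-:4])C1>>CCOC(=O)N1C[C:2]2(C1)[O:1][O:4]2`: C2-O4 forms, and C2-O1 drops to a single bond. That makes one new bond, and none of the drawn bonds breaks. On the left, C2 carries a doubly bonded O1, which bears the positive formal charge, and O1 is joined to O4, which bears the negative one. The four-membered ring with the nitrogen, which carries the ethoxycarbonyl group, stands on both sides of the arrow. On the right, both formal charges are gone, and the ring carbon now belongs to two rings: the four-membered one and a new three-membered one with the two oxygens. As drawn, from left to right, this step is a closure of a carbonyl oxide to a dioxirane.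

Your question needs a fixed set of structures to start from. The saddle point and the minima on both sides were optimised at B3LYP-D3(BJ)/def2-SVP, and each other level here is a single point on those geometries. That leaves three things open. How high does the saddle point stand above the reactant at each level? Where does the product come out at each level? And how far does each single-point barrier stand from the barrier at the geometry's own level?

Unless something else is named, an energy here is an electronic energy at B3LYP-D3(BJ)/def2-SVP in the gas phase and a barrier is counted from the reactant at its lowest located minimum. Closing the ring costs a 19.0 kcal/mol barrier above the reactant at its lowest located minimum, in electronic energy at B3LYP-D3(BJ)/def2-SVP in the gas phase. Take the single points in turn. The first of them gives a 17.7 kcal/mol barrier above the reactant at its lowest located minimum, in electronic energy at B3LYP-D3(BJ)/6-31G(d)//B3LYP-D3(BJ)/def2-SVP in the gas phase. The second comes to an 18.0 kcal/mol barrier above the reactant at its lowest located minimum, in electronic energy at B3LYP-D3(BJ)/def2-TZVP//B3LYP-D3(BJ)/def2-SVP in the gas phase. The third stands at an 18.6 kcal/mol barrier above the reactant at its lowest located minimum, in electronic energy at ωB97X-D/def2-TZVP//B3LYP-D3(BJ)/def2-SVP in the gas phase.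

Now the other end of the path, the closed ring. For the optimised minima, the calculation gives a -24.9 kcal/mol reaction energy between the reactant and the product, each at its lowest located minimum, in electronic energy at B3LYP-D3(BJ)/def2-SVP in the gas phase. The first single point brings a -25.5 kcal/mol reaction energy between the reactant and the product, each at its lowest located minimum, in electronic energy at B3LYP-D3(BJ)/6-31G(d)//B3LYP-D3(BJ)/def2-SVP in the gas phase. The second brings a -22.6 kcal/mol reaction energy between the reactant and the product, each at its lowest located minimum, in electronic energy at B3LYP-D3(BJ)/def2-TZVP//B3LYP-D3(BJ)/def2-SVP in the gas phase. The third brings a -27.1 kcal/mol reaction energy between the reactant and the product, each at its lowest located minimum, in electronic energy at ωB97X-D/def2-TZVP//B3LYP-D3(BJ)/def2-SVP in the gas phase.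

Back to the barrier and to your question: set each single point beside the barrier at the geometry's own level, in the same order as before. From B3LYP-D3(BJ)/def2-SVP to B3LYP-D3(BJ)/6-31G(d)//B3LYP-D3(BJ)/def2-SVP the barrier, counted from the reactant at its lowest located minimum, falls by 1.3 kcal/mol; both barriers are in electronic energy in the gas phase. From B3LYP-D3(BJ)/def2-SVP to B3LYP-D3(BJ)/def2-TZVP//B3LYP-D3(BJ)/def2-SVP the barrier, counted from the reactant at its lowest located minimum, moves by 1.0 kcal/mol: the two values count as about the same; both barriers are in electronic energy in the gas phase. From B3LYP-D3(BJ)/def2-SVP to ωB97X-D/def2-TZVP//B3LYP-D3(BJ)/def2-SVP the barrier, counted from the reactant at its lowest located minimum, moves by 0.4 kcal/mol: the two values count as about the same; both barriers are in electronic energy in the gas phase.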